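`COC(=O)[C:3]1=[C:1](O[Si](C)(C)C)[O:7][C:9](=[O:5])[C:4]1=[O:10]`

A: Start with the ring as drawn. It has five atoms: C1, O7, C9, C4 and C3. C9 carries the carbonyl oxygen O5 and sits between O7 and C4. C4 carries the ketone oxygen O10. C1 bears the trimethylsilyloxy group, and C3, doubly bonded to C1, bears the methyl ester group.

B: Then write the step down.

A: The step is `COC(=O)[C:3]1=[C:1](O[Si](C)(C)C)[O:7][C:9](=[O:5])[C:4]1=[O:10]>>COC(=O)[C:3]([C:1](O[Si](C)(C)C)=[O:7])=[C:4]=[O:10].[C-:9]#[O+:5]`

B: And its name?

A: The step drawn here, read from left to right, is a loss of carbon monoxide from a furan-2,3-dione to an alpha-oxoketene.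

B: Which bonds must change between those two drawings?

A: O7-C9 and C9-C4 break, and C9 departs with O5. C3-C1 drops to a single bond. C4-C3 rises to a double bond, O7-C1 rises to a double bond, and C9-O5 rises to a triple bond.

B: Where were the structures found?

A: The saddle point and the minima on both sides were optimised at B3LYP-D3(BJ)/def2-SVP. Every other level here is a single point on those geometries.

B: Then three questions are open. How high is the saddle point? What reaction energy goes with it? And what does each of the other levels give for both?

A: Unless something else is named, an energy here is an electronic energy at B3LYP-D3(BJ)/def2-SVP in the gas phase, and a barrier is counted from the reactant at its lowest located minimum. The calculation gives a barrier of 22.6 kcal/mol in electronic energy above the reactant at its lowest located minimum at B3LYP-D3(BJ)/def2-SVP in the gas phase. Beside it stands a reaction energy of 12.9 kcal/mol in electronic energy between the separate, relaxed molecules of the two sides at B3LYP-D3(BJ)/def2-SVP in the gas phase.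

B: Change the basis set next. What comes from B3LYP-D3(BJ)/6-31G(d)?

A: On those geometries the calculation yields a barrier of 21.1 kcal/mol in electronic energy above the reactant at its lowest located minimum at B3LYP-D3(BJ)/6-31G(d)//B3LYP-D3(BJ)/def2-SVP in the gas phase. With it comes a reaction energy of 12.7 kcal/mol in electronic energy between the separate, relaxed molecules of the two sides at B3LYP-D3(BJ)/6-31G(d)//B3LYP-D3(BJ)/def2-SVP in the gas phase. Set against B3LYP-D3(BJ)/def2-SVP, B3LYP-D3(BJ)/6-31G(d)//B3LYP-D3(BJ)/def2-SVP lowers the barrier, counted from the reactant at its lowest located minimum, by 1.5 kcal/mol, both in electronic energy in the gas phase.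

B: And B3LYP-D3(BJ)/def2-TZVP?

A: Here the calculation arrives at a barrier of 19.8 kcal/mol in electronic energy above the reactant at its lowest located minimum at B3LYP-D3(BJ)/def2-TZVP//B3LYP-D3(BJ)/def2-SVP in the gas phase. Its partner is a reaction energy of 6.6 kcal/mol in electronic energy between the separate, relaxed molecules of the two sides at B3LYP-D3(BJ)/def2-TZVP//B3LYP-D3(BJ)/def2-SVP in the gas phase. Set against B3LYP-D3(BJ)/def2-SVP, B3LYP-D3(BJ)/def2-TZVP//B3LYP-D3(BJ)/def2-SVP lowers the barrier, counted from the reactant at its lowest located minimum, by 2.8 kcal/mol, both in electronic energy in the gas phase.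

B: That leaves a change of functional, with the basis set kept. What does ωB97X-D/def2-SVP give?

A: On the same geometries the result is a barrier of 27.2 kcal/mol in electronic energy above the reactant at its lowest located minimum at ωB97X-D/def2-SVP//B3LYP-D3(BJ)/def2-SVP in the gas phase. Next to it stands a reaction energy of 13.6 kcal/mol in electronic energy between the separate, relaxed molecules of the two sides at ωB97X-D/def2-SVP//B3LYP-D3(BJ)/def2-SVP in the gas phase. Set against B3LYP-D3(BJ)/def2-SVP, ωB97X-D/def2-SVP//B3LYP-D3(BJ)/def2-SVP raises the barrier, counted from the reactant at its lowest located minimum, by 4.6 kcal/mol, both in electronic energy in the gas phase.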